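The diene `[CH2:2]=[CH:5]/[CH:1]=[CH:7]/C(F)(F)F` carries a trifluoromethyl group on C7, one end of its four-carbon chain; the other end, C2, is a plain methylene. The partner `C=CC(=O)[CH:3]=[CH2:4]` has a carbonyl group next to C3, and C4 is its methylene end. A second vinyl group sits on the far side of the carbonyl and takes no part.

Which bonds must change? C2-C4 forms and C7-C3 forms, so a ring closes. C2-C5, C1-C7 and C4-C3 each drop to a single bond, while C5-C1 rises to a double bond. In the product `C=CC(=O)[C@H]1CCC=C[C@@H]1C(F)(F)F` the trifluoromethyl group and the acyl group stand on neighbouring ring carbons. The path treated is the exo one, with the carbonyl group s-cis to the reacting C4-C3 double bond, and the reacting atoms form a ring of six at the saddle point.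

How high would the climb be, judged from the structures alone? The forecaster reasoned that the carbonyl group makes the alkene a better acceptor. It thought that the trifluoromethyl group draws density from the very orbital of the diene that should donate, so the pairing would be mismatched. The barrier was therefore expected to lie above that of an unsubstituted diene with an enone, and the exo, s-cis approach should add to it.

And the energy of reaction? The forecaster argued that trading two pi bonds for two sigma bonds in a cyclohexene should release much energy, and that lost conjugation on both partners would trim the gain slightly.

A convention comes before any energy: what follows is electronic energy at ωB97M-V/def2-TZVP on geometries from B3LYP-D3(BJ)/def2-SVP in the gas phase wherever nothing else is named, with each barrier counted from the separated molecules. For the climb to the saddle point the calculation gives a barrier in electronic energy above the separated molecules at ωB97M-V/def2-TZVP//B3LYP-D3(BJ)/def2-SVP in the gas phase that comes to 16.3 kcal/mol. The blind forecast of 23.0 kcal/mol for the barrier in electronic energy above the separated molecules at ωB97M-V/def2-TZVP//B3LYP-D3(BJ)/def2-SVP in the gas phase came out 6.7 kcal/mol too high.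

On the product side the computed result is a -48.3 kcal/mol reaction energy in electronic energy between the separate, relaxed molecules of the two sides at ωB97M-V/def2-TZVP//B3LYP-D3(BJ)/def2-SVP in the gas phase. As to that quantity, the blind forecast of -37.0 kcal/mol for the reaction energy in electronic energy between the separate, relaxed molecules of the two sides at ωB97M-V/def2-TZVP//B3LYP-D3(BJ)/def2-SVP in the gas phase came out 11.3 kcal/mol too high.

What do other levels make of the same geometries? Side by side, with the saddle point and the minima on both sides kept as optimised at B3LYP-D3(BJ)/def2-SVP, the barrier in electronic energy above the separated molecules in the gas phase comes to 8.2 kcal/mol at B3LYP-D3(BJ)/def2-SVP, 17.9 kcal/mol at B3LYP/6-31G(d), 14.9 kcal/mol at M06-2X/def2-TZVP, 16.9 kcal/mol at ωB97X-D/def2-TZVP and 16.3 kcal/mol at ωB97M-V/def2-TZVP. Taken one at a time, set against B3LYP-D3(BJ)/def2-SVP, B3LYP/6-31G(d)//B3LYP-D3(BJ)/def2-SVP raises the barrier, counted from the separated molecules, by 9.7 kcal/mol, both in electronic energy in the gas phase. Next, set against B3LYP-D3(BJ)/def2-SVP, M06-2X/def2-TZVP//B3LYP-D3(BJ)/def2-SVP raises the barrier, counted from the separated molecules, by 6.8 kcal/mol, both in electronic energy in the gas phase. Likewise, set against B3LYP-D3(BJ)/def2-SVP, ωB97X-D/def2-TZVP//B3LYP-D3(BJ)/def2-SVP raises the barrier, counted from the separated molecules, by 8.7 kcal/mol, both in electronic energy in the gas phase.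

What does a surrounding medium do? For the nitrile solvent, going from the gas phase to a conductor-like polarizable continuum model of acetonitrile at B3LYP-D3(BJ)/def2-SVP, in electronic energy, raises the barrier, counted from the separated molecules, by 1.5 kcal/mol, and going from the gas phase to the SMD (solvation model based on density) continuum model of acetonitrile at B3LYP-D3(BJ)/def2-SVP, in electronic energy, raises the barrier, counted from the separated molecules, by 1.1 kcal/mol. For the arene solvent, going from the gas phase to the SMD (solvation model based on density) continuum model of toluene at B3LYP-D3(BJ)/def2-SVP, in electronic energy, moves the barrier, counted from the separated molecules, by 0.9 kcal/mol, which counts as about the same.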